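The forecaster could see the structures and the bonds that change, and it could see no number of the calculation. It could see the level, the medium and what was asked as well. The reaction as drawn is `Fc1ccc([N:5]=[N+:6]=[N-:1])cc1.CO[CH:4]=[CH2:3]>>CO[C@@H:4]1[N:5](c2ccc(F)cc2)[N:6]=[N:1][CH2:3]1`.

As drawn, from left to right, this step is a 1,3-dipolar cycloaddition of an azide to an alkene. Partner A is `[N-:1]=[N+:6]=[N:5]c1ccc(F)cc1`, which bears N1, N5 and N6, and partner B is `[CH2:3]=[CH:4]OC`, which bears C3 and C4. On the drawing, N5 carries the fluorophenyl ring and C4 carries the methoxy group, while C3 is the methylene end of the alkene. N1 is the free end of the azide and N6 is its central nitrogen. The two new bonds are N5-C4 and N1-C3, and they close a five-membered ring of C4, N5, N6, N1 and C3. In the same drawing, N5-N6 drops to a single bond and C4-C3 drops to a single bond.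

The forecaster reasoned from these structures toward the shape of the saddle point. It reasoned that the methoxy group on C4 would push electron density onto C3, and that C3 would be the nucleophilic end of the alkene. It thought that C4 would carry partial positive character. The forecaster assumed that N1 would be the more electrophilic end of the azide, and that N5 would be the less electrophilic one. It expected the filled alkene orbital to meet the empty azide orbital, with the strongest overlap between C3 and N1. The forecaster concluded that N1-C3 should be considerably more advanced at the transition state, and that N5-C4 should lag. It guessed a separate distance for each of the two bonds. It reasoned that the methoxy group should narrow the gap between the interacting orbitals, and it guessed a barrier on that ground. It pictured both forming bonds still long and the azide already bent at the transition state, and it concluded that the transition state should be central.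

The calculation locates a saddle point with an N1-C3 distance of 2.05 Å at the transition state. The forecast of 2.15 Å for N1-C3 is 0.10 Å longer than the calculated value and counts as a hit. The other new bond appears with an N5-C4 distance of 2.26 Å. The forecast of 2.45 Å for N5-C4 is 0.19 Å longer than the calculated value. The closed ring has an N5-C4 distance of 1.46 Å at the product end of the path and an N1-C3 distance of 1.48 Å.

How far have the bonds come at the saddle point? By bond order is meant the Wiberg bond order in the IAO basis, by charge the IAO charge, at B3LYP-D3(BJ)/def2-SVP. The forming bonds show N1-C3 with a bond order of 0.43 at the transition state and N5-C4 with a bond order of 0.25. The bonds of the two partners show N5-N6 with a bond order of 1.39, N1-N6 with a bond order of 2.02 and C4-C3 with a bond order of 1.46. N1-C3 has covered 43% of the way to its product bond order, and N5-C4 has covered 26% of the way to its product bond order. The two forming bonds have made 34% of their change in bond order on average. The structure carries a synchronicity of 0.75 at the transition state. As to the look of the structure, the blind forecast that the transition state would be central does not hold: the saddle point is early. At the transition state, N1-C3 is further along than N5-C4. Along the path the bonds change in one stage.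

What passes between the partners? In the calculation, partner B has given up 0.19 e of charge at the transition state, and partner A has taken up 0.19 e of charge at the transition state. The gap from the HOMO of partner A to the LUMO of partner B at B3LYP-D3(BJ)/def2-SVP, 7.3 eV, is larger than the gap from the HOMO of partner B to the LUMO of partner A at B3LYP-D3(BJ)/def2-SVP, 5.1 eV.

The energy of the step remains. The setting, unless another is named: electronic energy, ωB97M-V/def2-TZVP//B3LYP-D3(BJ)/def2-SVP, the gas phase, with a barrier measured from the separated molecules. Across the whole step, the calculation reaches a reaction energy of -31.6 kcal/mol between the separate, relaxed molecules of the two sides, in electronic energy at ωB97M-V/def2-TZVP//B3LYP-D3(BJ)/def2-SVP in the gas phase. The electronic distortion energy of partner A at B3LYP-D3(BJ)/def2-SVP in the gas phase, 24.7 kcal/mol, is larger than that of partner B, 7.3 kcal/mol. The 24.7 kcal/mol of electronic energy to distort partner A, the 7.3 kcal/mol of electronic energy to distort partner B and the electronic interaction energy of -19.2 kcal/mol between them add up to the barrier of 12.8 kcal/mol in electronic energy above the separated molecules at B3LYP-D3(BJ)/def2-SVP in the gas phase. The climb to the saddle point comes out as a barrier of 19.8 kcal/mol above the separated molecules, in electronic energy at ωB97M-V/def2-TZVP//B3LYP-D3(BJ)/def2-SVP in the gas phase. The blind forecast of 16.0 kcal/mol for the barrier in electronic energy above the separated molecules at ωB97M-V/def2-TZVP//B3LYP-D3(BJ)/def2-SVP in the gas phase lies 3.8 kcal/mol under the calculated value.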